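What happens when these two molecules meet, and how high is the barrier?

Let us take it slowly and read the groups off the drawing, `COC(=O)C[N:1](C)C.N#C[CH2:6][Br:4]>>COC(=O)C[N+:1](C)(C)[CH2:6]C#N.[Br-:4]`. N1 carries two methyl groups and a methylene that bears the ester group. C6 is a methylene with the cyano group on one side and Br4 on the other. N1 has three carbon neighbours in the amine and four in the product, where it bears a formal positive charge. Both partners are neutral as drawn, and Br4 ends up as a bromide anion. So N1-C6 forms and C6-Br4 breaks.

As drawn, from left to right, this step is a Menshutkin reaction (an amine with an alkyl halide).

From the structures alone, one would expect N1 to attack C6 from the back and push Br4 out. The forecaster pictured one stage with a single transition state. The forecaster reasoned that the ester group should lower the donor strength of N1 slightly. The forecaster argued that the cyano group would make C6 more electrophilic. Bromide should be a good leaving group. The barrier should then lie below that of a plain alkyl bromide with the same amine. The forecaster judged that the transition state should be central. The forecaster guessed that C6-Br4 would change before N1-C6.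

Now let us walk along the calculated path. We need one convention for the numbers: unless something else is named, an energy here is an electronic energy at B3LYP-D3(BJ)/ma-def2-SVP (with p functions on hydrogen) in a conductor-like polarizable continuum model of acetonitrile, and a barrier is counted from the complex of the two partners; the geometries were optimised in that medium too. Bond orders are Wiberg bond orders in the IAO basis and charges are IAO charges.

Keep your eye on N1, C6 and Br4. At 24% of the stretch of the path in which the bonds change the electronic energy at B3LYP-D3(BJ)/ma-def2-SVP (with p functions on hydrogen) in a conductor-like polarizable continuum model of acetonitrile is 7.2 kcal/mol above the complex of the two partners, with N1-C6 at 2.41 Å (bond order 0.16), C6-Br4 at 2.26 Å (0.70).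

Where does the transition state lie? The transition state comes at 42% of the stretch of the path in which the bonds change. The blind forecast that the transition state would be central holds: judged by how far the bond changes have come, the transition state is central.

That saddle point carries a barrier of 9.5 kcal/mol in electronic energy above the complex of the two partners at B3LYP-D3(BJ)/ma-def2-SVP (with p functions on hydrogen) in a conductor-like polarizable continuum model of acetonitrile. Right beside it stands a barrier of 16.3 kcal/mol in electronic energy above the complex of the two partners at ωB97M-V/def2-TZVP//B3LYP-D3(BJ)/ma-def2-SVP (with p functions on hydrogen) in a conductor-like polarizable continuum model of acetonitrile. On the height, the blind forecast of 18.0 kcal/mol for the barrier in electronic energy above the complex of the two partners at B3LYP-D3(BJ)/ma-def2-SVP (with p functions on hydrogen) in a conductor-like polarizable continuum model of acetonitrile lies 8.5 kcal/mol over the calculated value.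

Do the two bonds change together, or one after the other? C6-Br4 reaches half of its change at 44% of the stretch of the path in which the bonds change. N1-C6 reaches half of its change at 57% of that stretch. The blind forecast that C6-Br4 would change before N1-C6 along the path has the numbers leaning in its favour: they put C6-Br4 ahead, though not by enough on every measure for a firm call. As for the shape of the path, the forecast that the path would run in one stage holds: the path runs in one stage.

Return to N1, C6 and Br4. At 50% of the stretch of the path in which the bonds change the electronic energy at B3LYP-D3(BJ)/ma-def2-SVP (with p functions on hydrogen) in a conductor-like polarizable continuum model of acetonitrile is 9.0 kcal/mol above the complex of the two partners, with N1-C6 at 2.14 Å (bond order 0.39), C6-Br4 at 2.50 Å (0.41).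

At 50% of that stretch the path is not yet at its end: the energy there lies 28.3 kcal/mol above the minimum at the product end of the path. The step has a reaction energy in electronic energy between the minima at the two ends of the path at B3LYP-D3(BJ)/ma-def2-SVP (with p functions on hydrogen) in a conductor-like polarizable continuum model of acetonitrile that comes to -19.3 kcal/mol.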